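`CCC(=O)[C:5]1=[CH:2][C:6](=O)[C@@H:7]1OC>>CCC(=O)/[C:5]([CH:2]=[C:6]=O)=[CH:7]/OC`

`CO[C@@H:7]1[C:6](=O)[CH:2]=[C:5]1O[Si](C)(C)C>>CO/[CH:7]=[C:5](/O[Si](C)(C)C)[CH:2]=[C:6]=O`

One class holds both reactions shown: taken from left to right as drawn, either one is an electrocyclic ring opening of a cyclobutenone to a vinylketene.

Both reactions share the same four carbons, C2, C5, C6 and C7, and the same methoxy group on C7. Each left-hand side, in the propanoyl member and the trimethylsiloxy member alike, is a four-membered ring with a ketone in it. Going round that ring, the atoms run C5, C2, C6, C7 and back to C5, with the ketone at C6 and the ring double bond between C2 and C5. Each right-hand side is an open chain that ends in a ketene. The C6-C7 bond is gone, and no new link between atoms appears in its place. C6-C2 rises to a double bond, C5-C7 rises to a double bond, and C2-C5 drops to a single bond. The one group changed is the one on C5: the propanoyl member has a propanoyl group there, bonded through its carbonyl carbon, and the trimethylsiloxy member has a trimethylsiloxy group, bonded through its oxygen. On each side this group stands directly on C5, an atom whose bonds change, and C5 is bonded to C7, one end of the broken bond.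

For both members the reaction energy is taken between the reactant and the product, each at its lowest located minimum, right-hand side less left-hand side; structures are not part of the comparison: reactants and products are those of B3LYP-D3(BJ)/def2-SVP, and so are the harmonic frequencies; only the kind of energy changes; level and medium stay B3LYP-D3(BJ)/def2-SVP and the gas phase; lower means further towards the negative; at 1.0 kcal/mol or less apart, two reaction energies are too close to call; in the zero-point-corrected energy each molecule's electronic energy is raised by the zero-point energy of its harmonic vibrations.

The propanoyl member has a reaction energy of -13.5 kcal/mol in electronic energy, the trimethylsiloxy member one of 3.7 kcal/mol: the propanoyl member is lower in reaction energy by 17.2 kcal/mol.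

In the zero-point-corrected energy the propanoyl member shows a reaction energy of -14.2 kcal/mol, the trimethylsiloxy member one of 2.2 kcal/mol; the two differ by 16.4 kcal/mol, with the propanoyl member the lower.

The trimethylsiloxy member's reaction energy less the propanoyl member's equals the energy of an exchange on paper, in which the trimethylsiloxy member's reaction runs forwards and the propanoyl member's backwards.

The propanoyl member's reaction energy shifts by -0.7 kcal/mol between electronic energy and the zero-point-corrected energy; the trimethylsiloxy member's shifts by -1.5 kcal/mol; that takes the difference from +17.2 kcal/mol to +16.4 kcal/mol: a change of 0.8 kcal/mol.

For 275 pairs from 256 reactions of the class, a reaction energy shifts by 1.1 kcal/mol in the median, a difference by 0.2 kcal/mol (sizes only); eight in ten differences change by 0.4 kcal/mol at most; for the 198 pairs that can be ranked in electronic energy, the ranking in the zero-point-corrected energy is the same in 193, reversed in none and too close to call in 5; this pair was itself counted.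

If the pair is a new one of this class, the difference in the zero-point-corrected energy can be put equal to the one in electronic energy, a rule that is off by 0.4 kcal/mol or less eight times out of ten; the lower member stays the lower in 193 of 198 pairs that can be ranked; single reaction energies are shifted at least twice as much, 1.1 kcal/mol against 0.2 kcal/mol in the median; the accuracy of the harmonic treatment is not what these counts test.

Held against that rule, this pair's difference changes by 0.8 kcal/mol, outside the rule's 0.4 kcal/mol; in electronic energy as in the zero-point-corrected energy, the lower reaction energy belongs to the propanoyl member.

How often such an estimate holds was counted on some computed cases of the class; for further cases it may hold less often.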